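The question is by what path the reaction `O=C[C:3]1([CH:1]=[O:9])[CH2:6][CH2:7]1>>O=C[C:3]([CH3:6])=[CH2:7].[O+:9]#[C-:1]` runs and how high its barrier stands.

The reactant `O=C[C:3]1([CH:1]=[O:9])[CH2:6][CH2:7]1` holds a three-membered ring with two formyl groups on one ring carbon. That carbon is C3. It bears the reacting formyl group, whose carbon C1 carries H1 and the double-bonded O9, and it bears a second formyl group that keeps its atoms in the product `[CH2:7]=[C:3]([CH3:6])C=O`. C6 and C7 are plain methylene carbons, each bonded to C3 and to each other. As drawn, one bond forms and three break: C6-H1 forms, while C1-H1, C6-C7 and C1-C3 break. C3-C7 rises to a double bond. O9-C1 goes from the double bond of the formyl group to the triple bond of `[C-:1]#[O+:9]`. The hydrogen H1 thus moves from C1 to C6, C6 ends as the methyl group of `[CH2:7]=[C:3]([CH3:6])C=O`, and C7 ends as its methylene end.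

The level is B3LYP-D3(BJ)/def2-SVP in the gas phase and the energies are given in electronic energy, unless something else is named; a barrier is counted from the minimum at the reactant end of the path. Bond orders are Wiberg bond orders in the IAO basis and charges are IAO charges.

Take H1 and the ring carbon C6: 2% into the stretch of the path in which the bonds change, the electronic energy at B3LYP-D3(BJ)/def2-SVP in the gas phase stands at 27.1 kcal/mol above the minimum at the reactant end of the path; C6-H1 is 2.68 Å long (bond order 0.00), C1-H1 is 1.12 Å long (0.89), C6-C7 is 1.76 Å long (0.93), C1-C3 is 1.52 Å long (0.94). The path has a single stage.

Where does the transition state lie? The transition state comes at 60% of the stretch of the path in which the bonds change. The climb to it comes out as an 88.9 kcal/mol barrier in electronic energy above the minimum at the reactant end of the path at B3LYP-D3(BJ)/def2-SVP in the gas phase. Beside it stands a 95.3 kcal/mol barrier in electronic energy above the minimum at the reactant end of the path at ωB97M-V/def2-TZVP//B3LYP-D3(BJ)/def2-SVP in the gas phase.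

By bond order, where does the saddle point stand? The four forming and breaking bonds have made 42% of their change in bond order at the transition state, on average: by that measure (under 40% early, over 60% late) it is central; where it lies on the way, in per cent of the stretch, is another measure.

Do C1-H1 and C6-H1 change together or one after the other? Along the path C1-H1 and C6-H1 change together.

How does the ring bond C6-C7 stand against C6-H1 and C1-C3 at the transition state? C6-C7 is further along than C6-H1 at the transition state, and at the transition state, C1-C3 is less advanced than C6-C7.

At what point of the stretch do the ring bond C6-C7 and the bond C1-C3 reach their midpoints? C6-C7 is half changed at 56% of the stretch of the path in which the bonds change, and C1-C3 is half changed at 64% of that stretch.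

Next look at H1, now between C1 and C6, and at the carbon C1: 75% into the stretch of the path in which the bonds change, the electronic energy at B3LYP-D3(BJ)/def2-SVP in the gas phase stands at 63.9 kcal/mol above the minimum at the reactant end of the path; C6-H1 is 1.23 Å long (bond order 0.79), C1-H1 is 1.66 Å long (0.14), C6-C7 is 2.35 Å long (0.08), C1-C3 is 1.85 Å long (0.40).

At 75% of that stretch the path is not yet at its end: the energy there lies 61.7 kcal/mol above the minimum at the product end of the path. For the whole step the calculation gives a 2.2 kcal/mol reaction energy in electronic energy between the minima at the two ends of the path at B3LYP-D3(BJ)/def2-SVP in the gas phase.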